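Which bonds does the step `CC(=O)[C:5]#[N+:4][N-:9]C.C/[CH:1]=[N:3]/C>>CC(=O)[C:5]1=[N:4][N:9](C)[C@@H:1](C)[N:3]1C` have to make and lose, and what stands at its reacting atoms? As drawn, from left to right, this step is a 1,3-dipolar cycloaddition of a nitrile imine to an imine. Two bonds have to form: C5-N3 is one new bond and N9-C1 is the other. No atom is drawn leaving its partner. N3-C1, the double bond of the imine, drops to a single bond, and C5-N4, drawn triple in the nitrile imine, is drawn double in the product. The nitrile imine offers an open chain of three reacting atoms, C5, N4 and N9. C5 carries an acetyl group, N4 carries the formal positive charge and has no substituent, and N9 carries the formal negative charge and a methyl group. The imine offers two reacting atoms: C1 bears a methyl group and a hydrogen, and N3 bears a methyl group. The product is one molecule with no formal charges, built on a five-membered ring of C5, N4, N9, C1 and N3. In that ring N3 is bonded to C5, C1 and its methyl carbon, and N9 to N4, C1 and its methyl carbon. C1 has four different neighbours and is drawn as one configuration. Both levels are run on one set of geometries, from B3LYP-D3(BJ)/def2-SVP; the energies are electronic, in the gas phase; each reaction energy is taken between the separate, relaxed molecules of the two sides. From B3LYP-D3(BJ)/def2-SVP to ωB97M-V/def2-TZVP this step's reaction energy goes from -63.8 kcal/mol to -65.9 kcal/mol; the shift is -2.1 kcal/mol. Among the 49 steps counted for this class, the shift has its median at -3.0 kcal/mol; -4.9 kcal/mol to -1.7 kcal/mol holds eight of ten; this step, one of those counted, lies inside that span. With a further step of this class in hand, take 3.0 kcal/mol off the value at B3LYP-D3(BJ)/def2-SVP, and the result estimates that step's reaction energy at ωB97M-V/def2-TZVP; 1.9 kcal/mol is the margin, that span's farthest reach from its median; the margin tells how well the one level can stand in for the other in this class, not how accurate either is. This step by the rule: -63.8 kcal/mol less 3.0 kcal/mol comes to -66.8 kcal/mol; the calculation at ωB97M-V/def2-TZVP has -65.9 kcal/mol, a gap of 0.9 kcal/mol, inside the margin.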